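Notes to self on one step, drawn as `C[Si](C)(C)O[C:6]1=[C:9](C)[O:3][C:5](=[O:10])[C:1]1=[O:8]>>C[Si](C)(C)O[C:6]([C:9](C)=[O:3])=[C:1]=[O:8].[C-:5]#[O+:10]`.

Looking at the two sides, the forecaster thought that the pull of this step would be the release of a very stable carbon monoxide molecule, and that leaving behind the two adjacent carbonyl groups should help. The step drawn here, read from left to right, is a loss of carbon monoxide from a furan-2,3-dione to an alpha-oxoketene.

Reading the drawing, for later. The ring has five members: C1, C5, O3, C9 and C6. C6 bears the trimethylsilyloxy group and C9 bears a methyl group, and these two carbons share the ring double bond. C5 carries O10 as a carbonyl oxygen, and C1 carries O8 in the same way. Two bonds break, O3-C5 and C5-C1, and that frees C5 with O10 as carbon monoxide. In the open fragment, O3-C9 rises to a double bond, C1-C6 rises to a double bond, and C6-C9 drops to a single bond, while in the carbon monoxide C5-O10 rises to a triple bond. C9 and O3 end up in an acetyl group, C1 and O8 form the ketene end, and C6 keeps the silyloxy group.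

The forecaster's argument on the height went like this. It reasoned that the silyloxy group on C6 would donate electron density into the developing ketene. It argued that this should stabilise both the product and a transition state that looks like the product, which is probably mistaken, as an oxygen donor in that position usually destabilises a ketene. The methyl on C9 was expected to add a little further stabilisation. Against that, two bonds would have to break essentially at once, and the forecaster thought that the ring would give up some conjugative stabilisation on opening. These opposing pulls were expected to settle the electronic barrier at one definite figure.

On the geometry, the two bonds were expected to part unevenly. The forecaster reasoned that C5-C1 should be the weaker and, mistakenly, the more polarised bond (O3-C5 is the more polarised), and that the rupture of C5-C1 would directly generate the ketene. That bond was expected to be considerably stretched at the transition state. The forecaster thought that O3-C5 would lag because it should carry partial double-bond character from the ester group. It reasoned that one bond would be largely broken at that point, while the other would stay substantially intact. It pictured product-like stabilisation developing by then. The forecaster concluded that the transition state should sit near the middle of the path.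

Now the calculation, starting with the height. What follows is electronic energy at M06-2X/def2-TZVP on geometries from B3LYP-D3(BJ)/def2-SVP in the gas phase wherever nothing else is named, with each barrier counted from the minimum at the reactant end of the path. The climb comes out as a 35.8 kcal/mol barrier in electronic energy above the minimum at the reactant end of the path at M06-2X/def2-TZVP//B3LYP-D3(BJ)/def2-SVP in the gas phase. The blind forecast of 32.0 kcal/mol for the barrier in electronic energy above the minimum at the reactant end of the path at M06-2X/def2-TZVP//B3LYP-D3(BJ)/def2-SVP in the gas phase came out 3.8 kcal/mol too low. For the far end of the path, the calculation has a reaction energy in electronic energy between the minima at the two ends of the path at M06-2X/def2-TZVP//B3LYP-D3(BJ)/def2-SVP in the gas phase that comes to 21.9 kcal/mol.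

Next, the two breaking bonds, one at a time. The computed geometries have O3-C5 measuring 1.38 Å at the reactant end of the path and O3-C5 measuring 2.21 Å at the transition state. The forecast of 1.72 Å for O3-C5 came out 0.49 Å too short. The bond between the two carbonyl carbons comes with C5-C1 measuring 1.55 Å at the reactant end of the path and C5-C1 measuring 2.21 Å at the transition state. The forecast of 2.05 Å for C5-C1 came out 0.16 Å too short.

The electronic side of the same structures needs a definition. By bond order is meant the Wiberg bond order in the IAO basis, by charge the IAO charge, at B3LYP-D3(BJ)/def2-SVP. The departing carbon C5 carries a charge of 0.48 e on C5 at the reactant end of the path and a charge of 0.24 e on C5 at the transition state. Its ring neighbours are worth writing down too: O3 has a charge of -0.32 e on O3 at the reactant end of the path and a charge of -0.42 e on O3 at the transition state, and C1 has a charge of 0.26 e on C1 at the reactant end of the path and a charge of 0.40 e on C1 at the transition state.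

The motion across the barrier is a single mode, with a single imaginary frequency of 160i cm-1. In that mode, O3-C5 makes up 32% of the stretching of the two breaking bonds in the imaginary mode, and C5-C1 makes up 68% of the stretching of the two breaking bonds in the imaginary mode.

The open chain at this point shows a bond order of 1.66 for O3-C9 at the transition state, a bond order of 1.45 for C1-C6 and a bond order of 1.12 for C6-C9. The two carbonyl units have a bond order of 2.43 for C5-O10 and a bond order of 1.97 for C1-O8. The breaking bonds themselves stand at a bond order of 0.17 for O3-C5 and a bond order of 0.26 for C5-C1.

Last question: where on the path does this structure sit? O3-C5 has made 84% of its change in bond order, and C5-C1 has made 71% of its change in bond order. The guess that O3-C5 would lag and stay substantially intact does not hold. On average the two breaking bonds stand at 77% of their change in bond order. The blind forecast that the transition state would be central does not hold: this is a late transition state.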